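Let us put the two structures side by side on the board and read them slowly. The reactant is `[H]/[O+]=[C-:4]/[CH:1]=[CH2:3]`, the product is `O[C:4]1=[CH:1][CH2:3]1`. In the reactant we have a chain of three carbons. C4 sits at one end and carries the oxygen; as drawn, that oxygen bears a hydrogen and a formal positive charge, and C4 bears the formal negative charge. C4 is joined to C1, which carries one hydrogen, and C1 is joined to C3, a terminal methylene end. In the product the oxygen is a plain hydroxyl group on C4, the formal charges are gone, and the three carbons make a ring.

What must happen to the bonds? C3-C4 forms, and that closes the ring of three atoms. C4-C1 rises to a double bond. C3-C1 drops to a single bond, and so does the drawn double bond between C4 and the oxygen. The oxygen and its hydrogen stay where they are, on C4, and C3 keeps both its hydrogens. The reacting atoms at the saddle point are the same three carbons, a ring of three.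

So we write our questions on the board. How is the path shaped? Where on it does the transition state lie? How long is C3-C4 there, and what is its bond order? How high is the climb? And where do we end in energy at the product side?

Two conventions, so that we all read the numbers the same way. For the bonds, the bond orders are of Wiberg's kind, in the IAO basis and the charges are IAO charges. For the energies, barriers are counted from the minimum at the reactant end of the path; unless something else is named they are given in electronic energy, in the gas phase, at B3LYP-D3(BJ)/def2-SVP.

We begin with the shape of the path, where the path runs in one stage. We walk from the reactant end and keep our eyes on the two ends of the chain, C3 and C4. The place to stop is the top of the profile, and what we want to see there is the gap between these two carbons: the calculation gives that at 57% of the stretch of the path in which the bonds change the electronic energy at B3LYP-D3(BJ)/def2-SVP in the gas phase is 32.0 kcal/mol above the minimum at the reactant end of the path, with C3-C4 at 1.98 Å (bond order 0.70). On the position of this point, judged by how far the bond changes have come, the transition state is late.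

For the height of the climb the calculation gives a 32.0 kcal/mol barrier in electronic energy above the minimum at the reactant end of the path at B3LYP-D3(BJ)/def2-SVP in the gas phase. On the same geometries, the second method yields a 36.8 kcal/mol barrier in electronic energy above the minimum at the reactant end of the path at ωB97M-V/def2-TZVP//B3LYP-D3(BJ)/def2-SVP in the gas phase.

Now we go over the top and on toward the ring. What remains to look at is the same pair of carbons once the ring is there, and the energy of the molecule against our starting minimum. By the calculation, at 98% of the stretch of the path in which the bonds change the electronic energy at B3LYP-D3(BJ)/def2-SVP in the gas phase is -3.2 kcal/mol above the minimum at the reactant end of the path, with C3-C4 at 1.55 Å (bond order 0.93).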